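What is there to go on? The structures: `s1c(SC)c(cc1/C(N)=N\[H])-c1nc(-c2[c:1]([Cl:5])ccnc2)cs1.C[S-:8]>>c1sc(nc1-c1cncc[c:1]1[S:8]C)-c1c(SC)sc(c1)/C(N)=N\[H].[Cl-:5]`. The drawing shows an attack of an anion at an aromatic carbon that bears a halogen.

The forecaster reasoned that the ring nitrogen could carry the negative charge that builds during attack at C1. It concluded that the site was well activated. The forecaster judged the thiolate a soft and well-stabilised anion and chloride a reasonable leaving group. It expected a very shallow adduct or none at all, with one transition state in which sulfur arrives as chloride leaves. The forecaster reasoned that a sulfur anion not very high in energy should place that transition state near the middle of the reaction, with sizeable bonding to both groups.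

What of the barrier? The forecaster thought that in the gas phase the anion would sit against the polar amidine hydrogens or other acidic ring hydrogens. Giving up part of that binding to reach C1 should raise the barrier. The forecaster judged the barrier by weighing good ring activation against this lost binding and the thiolate's nucleophilicity, which it mistakenly took to be modest, though thiolates are strong nucleophiles in aromatic substitution. At the transition state it expected C1-Cl5 to be stretched well beyond its normal length. C1-S8 should be longer there than a finished aryl sulfide bond.

None of that is a number yet. What has to be known before a height can mean anything? The setting does.

The neural network potential OrbMol v2 gave both energies and geometries. Counting starts at the two partners' complex, in gas-phase electronic energy.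

So how high is the saddle point? The calculation yields a 6.2 kcal/mol barrier. The blind guess of 17.0 kcal/mol for the barrier was 10.8 kcal/mol too high. The start is one located arrangement of the partners, in one conformer, which need not be the lowest.

And how far apart do the two sides of the reaction lie? Here the figure is a -29.8 kcal/mol reaction energy between the path's two minima, with the products together as one complex.

Next come the bonds. Length is one measure of a bond, and bond order is another. Charges and Wiberg bond orders come from GFN2-xTB. How much bonding does the saddle point hold? Its structure has C1-S8 with a bond order of 0.37 at the saddle point and C1-Cl5 with a bond order of 0.90. That puts the transition state earlier than the forecaster's guess of one near the middle of the reaction.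

Those bond orders need lengths beside them. What does a completed C1-S8 bond measure? The product has C1-S8 measuring 1.78 Å at the end of the path. And at the transition state? There the optimised structure shows a C1-S8 length of 2.42 Å at the saddle point. The guess of 2.15 Å for C1-S8 came out 0.27 Å too short.

One bond remains, the one that breaks. What has to be known here is its length on the reactant side. The calculation shows C1-Cl5 measuring 1.73 Å at the path's start. The saddle point shows C1-Cl5 at 1.79 Å in the transition state. The guess of 2.05 Å for C1-Cl5 lay 0.26 Å too long. The potential approximates ωB97M-V in def2-TZVPD. One shift fitted to DFT on like steps lowered the energy of the saddle point by three tenths of a kcal/mol.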